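Seeing `c1ccc([N+:6](=[CH2:4])[O-:7])cc1.CN(C)C(=O)[C:1]#[CH:3]>>CN(C)C(=O)[C:1]1=[CH:3][CH2:4][N:6](c2ccccc2)[O:7]1`, the forecaster thought of the carbon, nitrogen and oxygen of the nitrone as one three-atom unit that would add across the triple bond. The step drawn here, read from left to right, is a 1,3-dipolar cycloaddition of a nitrone to an alkyne. Partner A is `[CH2:4]=[N+:6]([O-:7])c1ccccc1`, which bears C4, N6 and O7, and partner B is `[CH:3]#[C:1]C(=O)N(C)C`, which bears C1 and C3. In the drawing, C4 carries two hydrogens and is doubly bonded to N6, which also bears the phenyl ring and O7. N6 has a formal positive charge and O7 a formal negative one, and neither charge remains in the product. The terminal carbon C3 of partner B carries one hydrogen, while C1 carries the dimethylamide group. Two bonds form, C4-C3 and O7-C1, and C4-N6 drops to a single bond. The triple bond between C3 and C1 remains as a double bond. The new ring holds five atoms, C1, C3, C4, N6 and O7.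

The forecaster reasoned that the amide group would lower the empty orbital of the alkyne and place its largest lobe on C3. It reasoned that C3 should therefore be the electrophilic end, open to attack by C4. The forecaster judged that O7 would then close onto C1. To the forecaster this pairing was not the one that orbital coefficients favoured most, since oxygen was the more electron-rich end of the dipole. The barrier should therefore stand somewhat above those of the best additions of nitrones to alkynes. The forecaster thought an amide a weaker activator than an ester, and it expected this to nudge the barrier upward. A nitrone carbon with no substituent, and a phenyl group that only mildly spreads the dipole, should work the other way. The forecaster expected C4-C3 to run ahead at the terminal carbon and to be the shorter of the two forming distances. It expected O7-C1 to trail, since this bond would form at the carbon bearing the amide and would build up charge less favourably. The forecaster pictured both forming bonds as still stretched beyond their final lengths and the alkyne as only partly bent. It concluded that the geometry would lie roughly midway between reactants and product, with a central transition state.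

Energies now enter, and unless something else is named, an energy here is an electronic energy at ωB97M-V/def2-TZVP on geometries from B3LYP-D3(BJ)/def2-SVP in the gas phase and a barrier is counted from the complex of the two partners. The height of the climb is the opening question. The barrier in electronic energy above the complex of the two partners in the gas phase, always with the saddle point and the minima on both sides as optimised at B3LYP-D3(BJ)/def2-SVP, comes to 10.0 kcal/mol at B3LYP-D3(BJ)/def2-SVP, 8.7 kcal/mol at B3LYP-D3(BJ)/6-31G(d), 14.1 kcal/mol at M06-2X/6-311+G(d,p), 12.1 kcal/mol at ωB97X-D/def2-SVP and 13.7 kcal/mol at ωB97M-V/def2-TZVP. The blind forecast of 16.0 kcal/mol for the barrier in electronic energy above the complex of the two partners at ωB97M-V/def2-TZVP//B3LYP-D3(BJ)/def2-SVP in the gas phase was 2.3 kcal/mol too high. The step as a whole comes with a reaction energy of -45.0 kcal/mol in electronic energy between the minima at the two ends of the path at ωB97M-V/def2-TZVP//B3LYP-D3(BJ)/def2-SVP in the gas phase. Three energies describe the saddle point itself. One is 10.3 kcal/mol of electronic energy to distort partner A into its transition-state shape at B3LYP-D3(BJ)/def2-SVP in the gas phase. Another is 7.9 kcal/mol of electronic energy to distort partner B into its transition-state shape at B3LYP-D3(BJ)/def2-SVP in the gas phase. The third is an electronic interaction energy of -19.4 kcal/mol between the two distorted partners at the transition state at B3LYP-D3(BJ)/def2-SVP in the gas phase.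

Geometry comes next. The optimised saddle point has C4-C3 at 2.11 Å at the transition state. The forecast of 2.20 Å for C4-C3 was 0.09 Å too long, which counts as a hit. At the oxygen end of the new ring stands O7-C1 at 2.27 Å. The forecast of 2.30 Å for O7-C1 was 0.03 Å too long, which counts as a hit. For scale, the path ends with C4-C3 at 1.50 Å at the product end of the path and O7-C1 at 1.38 Å.

The electrons are the remaining matter. The bond orders are of Wiberg's kind, in the IAO basis and the charges are IAO charges, at B3LYP-D3(BJ)/def2-SVP. Between the two molecules, partner A has given up 0.06 e of charge at the transition state, and partner B has taken up 0.06 e of charge at the transition state. The forming bonds carry a C4-C3 bond order of 0.39 at the transition state and an O7-C1 bond order of 0.23. Among bonds present from the start, the same structure has a C4-N6 bond order of 1.35, a C3-C1 bond order of 2.47 and an N6-O7 bond order of 1.26. Along the path the bonds change in one stage, with a synchronicity of 0.74 at the transition state. C4-C3 has covered 37% of the way to its product bond order at the transition state, and O7-C1 has covered 22% of the way to its product bond order. The two forming bonds have made 30% of their change in bond order on average. The blind forecast that the transition state would be central does not hold: the transition state is early.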